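`N#[C:8][c:6]1c(=O)[nH]c2nn(-c3ccccc3)[n:7][c:3]2[c:5]1-[c:2]1[c:1]2[cH:4]cccc2[nH][c:10]1[CH3:9]`

The bond C5-C2 is the part that moves: it ties a pyridinone ring to the pyrrole ring of an indole, and we turn these halves against each other. Here is the molecule on the board: `N#[C:8][c:6]1c(=O)[nH]c2nn(-c3ccccc3)[n:7][c:3]2[c:5]1-[c:2]1[c:1]2[cH:4]cccc2[nH][c:10]1[CH3:9]`. The pyridinone carries a carbonyl oxygen and a hydrogen on its ring nitrogen, and its far edge is fused to a triazole whose nitrogen bears a phenyl group. The indole nitrogen carries a hydrogen and is bonded to C10. Each half is a fused aromatic block, and we follow only the bond between them. The step is a rotation about the bond between two aromatic rings, by way of the flat form. Of the four atoms beside the axis, C10 bears a methyl group, C1 belongs to a fused ring, C6 bears a cyano group and C3 belongs to a fused ring. Going through the plane brings C6 past C1 and C3 past C10. A second flat form, C6 beside C10, was left out.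

We mark the atoms that meet on the way: C8 is the cyano carbon on C6, H4 sits on the benzene ring carbon next to C1, N7 is the triazole nitrogen on C3, and H9 sits on the methyl group on C10. Now we write down what the drawing leaves open. How far from the plane do the rings rest, and how far in do they come at the top? Does the axis bond stretch on the way? Does the ring angle at C5 splay open as the neighbours pass? Which contacts are tightest on each side? How tall is the climb, and do start and end lie level?

We take the shape first. The twist about C5-C2 moves from about 50° through 4° at the transition state to about 50°. At the transition state the torsion C6-C5-C2-C10 comes to 175°. C5-C2 is 1.46 Å at all three points. At the transition state the angle C6-C5-C2 comes to 128°; it is 124° in the form it leaves and 125° in the form it reaches. C8···H4 at 2.21 Å is the closest contact on its side at the transition state. N7···H9 at 2.42 Å is the closest contact on its side at the transition state.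

Now we turn to the energies. All of this is for the gas phase, in electronic energy, with barriers taken from the minimum where the turn starts; a free energy is named as such. Structures and energies are those of the neural network potential OrbMol v2, which imitates ωB97M-V/def2-TZVPD; only one starting conformer was followed. Start and end differ by 0.0 kcal/mol in electronic energy and count as level. The turn demands a climb of 20.1 kcal/mol in electronic energy to the saddle point. Beside it we write a free energy barrier of 21.8 kcal/mol at 298 K, low modes after Grimme. In free energy the end lies at 0.0 kcal/mol against the start.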